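`Cl[C:8]#[N+:3][O-:5].C[C:6](C)=[CH2:9]>>C[C:6]1(C)[O:5][N:3]=[C:8](Cl)[CH2:9]1`

`[CH:8]#[N+:3][O-:5].C[C:6](C)=[CH2:9]>>C[C:6]1(C)[O:5][N:3]=[CH:8][CH2:9]1`

Each of the two reactions drawn here, read from left to right, is a 1,3-dipolar cycloaddition of a nitrile oxide to an alkene.

One group differs between the two: the chloro member has a chlorine atom on C8, and the hydrogen member has a hydrogen atom there. That group sits directly on C8, an atom that gains a bond. Everything else is common to both. In each nitrile oxide, C8 is triple-bonded to N3, and N3 carries O5, with the formal plus charge on N3 and the formal minus charge on O5. The alkene partner is the same molecule in both members: C6 bears two methyl groups and is double-bonded to C9, a methylene end. Two bonds form, C8-C9 and O5-C6, and no bond breaks as drawn. C9-C6 drops to a single bond, and C8-N3 is drawn double in the products. Each product is a five-membered ring running O5, N3, C8, C9, C6 and back to O5.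

No structure is optimised anew in the solvent model: the geometries are the gas-phase ones; the two barriers have one kind of zero: the separated molecules; electronic energy and the level B3LYP-D3(BJ)/def2-SVP hold for every barrier here; two barriers that lie 1.0 kcal/mol or less apart count as too close to call.

The chloro member comes to a barrier of 3.6 kcal/mol in the gas phase, the hydrogen member to one of 9.6 kcal/mol: the two lie 6.0 kcal/mol apart, and the chloro member has the lower barrier.

In a conductor-like polarizable continuum model of toluene one finds a barrier of 4.5 kcal/mol for the chloro member and of 10.5 kcal/mol for the hydrogen member: the chloro member has the lower one, by 6.0 kcal/mol.

Between the gas phase and the conductor-like model of toluene the two barriers move by +0.9 kcal/mol (the chloro member) and +0.9 kcal/mol (the hydrogen member); the gap, the hydrogen member's barrier less the chloro member's, stays at +6.0 kcal/mol: no move, to the tenth.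

Across 781 counted pairs of 884 reactions in this class, the median size of a barrier's move is 0.9 kcal/mol, that of a gap's move 0.2 kcal/mol; 0.4 kcal/mol or less holds for eight of ten gaps; among the 445 pairs with a called gap in the gas phase the order is the same in the conductor-like model of toluene for 420, the other way round for none and too close to call for 25; this pair is one of those counted.

With a further pair of the class in view, what the gap is in the gas phase serves as the estimate in the conductor-like model of toluene, and 0.4 kcal/mol is what eight of ten keep within; the barriers themselves move at least twice as far: 0.9 kcal/mol in the median against 0.2 kcal/mol; what is counted is how the change of medium carries through a pair, not the error of the continuum model.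

This pair's own move of the gap, 0.0 kcal/mol, lies within the 0.4 kcal/mol of eight in ten; and the order stands: the lower barrier is the chloro member's in the gas phase and in the conductor-like model of toluene.

How often such an estimate holds was counted on some computed cases of the class; for further cases it may hold less often.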